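The step `FC(F)(F)[c:6]1[c:11]([O:13][CH2:5][CH:10]=[CH2:12])[cH:8][cH:3][cH:1][cH:9]1>>FC(F)(F)[C@@:6]1([CH2:12][CH:10]=[CH2:5])[C:11](=[O:13])[CH:8]=[CH:3][CH:1]=[CH:9]1` has one bond to make and one bond to break. C6-C12 forms. O13-C5 breaks. The step drawn here, read from left to right, is a Claisen-type [3,3]-sigmatropic rearrangement of an allyl vinyl or allyl aryl ether, sulfide or amine.

The reactant `[CH2:12]=[CH:10][CH2:5][O:13][c:11]1[cH:8][cH:3][cH:1][cH:9][c:6]1C(F)(F)F` is an allyl aryl ether with a benzene ring of six carbons: C6, C11, C8, C3, C1 and C9. C11 bears the ether oxygen O13. C6, one ring neighbour of C11, bears the trifluoromethyl group; C8, the other neighbour of C11, bears a hydrogen, as do C3, C1 and C9. From O13 runs a chain of three carbons: the methylene carbon C5, the methine carbon C10 and the terminal methylene carbon C12, with a double bond between C10 and C12. The new bond C6-C12 joins the terminal carbon of this chain to the ring carbon that carries the trifluoromethyl group. Within the chain, C5-C10 rises to a double bond and C10-C12 drops to a single bond. At the oxygen, C11-O13 rises to a double bond. In the ring, C6-C11 drops to a single bond, C9-C6 drops to a single bond, C11-C8 drops to a single bond and C3-C1 drops to a single bond, while C8-C3 rises to a double bond and C1-C9 rises to a double bond. At the saddle point, the ring of the reacting atoms O13, C5, C10, C12, C6 and C11 has the shape of a boat. The product `[CH2:5]=[CH:10][CH2:12][C@@:6]1(C(F)(F)F)[CH:9]=[CH:1][CH:3]=[CH:8][C:11]1=[O:13]` is a cyclohexadienone with its ketone at C11. C6 now has four carbon neighbours, C11, C9, C12 and the trifluoromethyl carbon, and is a stereocentre drawn in one configuration. The allyl group on C6 is bound through C12, and C5 is now its terminal methylene carbon.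

Both barriers are electronic energies in the gas phase, counted from the reactant at its lowest located minimum, on geometries from B3LYP-D3(BJ)/def2-SVP. -1.1 kcal/mol: by so much this step's barrier moves from B3LYP-D3(BJ)/def2-SVP, 38.4 kcal/mol, to B3LYP-D3(BJ)/def2-TZVP, 37.3 kcal/mol. The class's own record, 2,091 steps computed alike: a median move of -1.3 kcal/mol, eight of ten from -2.2 kcal/mol to -0.1 kcal/mol: this step lies inside that span. In eight of ten or more of these steps the class's median, added to the barrier at B3LYP-D3(BJ)/def2-SVP, gave the barrier at B3LYP-D3(BJ)/def2-TZVP to within 1.2 kcal/mol: on a next step of the class computed alike allow for that much. This step's own sum, 37.1 kcal/mol, misses its barrier at B3LYP-D3(BJ)/def2-TZVP by 0.2 kcal/mol: within the allowance. B3LYP-D3(BJ)/def2-TZVP puts this step's barrier too low: on the same geometries ωB97M-V/def2-TZVP gives 45.8 kcal/mol.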